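Let us look at what sits on the reacting atoms in `[NH:8]=[NH:4].COc1cccc(/[CH:5]=[N:7]/C)c1>>COc1cccc([CH2:5][NH:7]C)c1.[N:8]#[N:4]`. N8 and N4 carry one hydrogen each, H8 on N8 and H4 on N4. C5 bears one hydrogen of its own and the aryl ring, whose methoxy group stands meta to it, and N7 bears a methyl group.

The step drawn here, read from left to right, is a transfer of two hydrogens from cis-diimide to an imine.

On the board, H8 moves from N8 to C5 and H4 moves from N4 to N7. The bonds H8-C5 and H4-N7 form, while H8-N8 and N4-H4 break. C5-N7 drops to a single bond, and N8-N4 ends as the triple bond of `N#N`.

What should we make of that from the structures alone? The forecaster reasoned that a symmetry-allowed cyclic transfer would run through a single transition state with no intermediate, so the path would have one stage. The forecaster expected H8 to reach C5 in a hydride-like transfer onto a mildly electrophilic carbon, so H8-C5 should lag. The forecaster reasoned that H8-N8 would already be largely stretched, because N8 would let go of H8 as the nitrogen-nitrogen bond gained strength. H8-N8 should therefore run ahead of H8-C5. The forecaster judged that a high-energy reductant giving very stable nitrogen should make the step strongly exothermic, and that this should put the transition state early. The forecaster reasoned that an imine would be a less reactive partner than a polarized alkene, and that this would show in the barrier.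

Now we walk along the path. What follows is electronic energy at B3LYP-D3(BJ)/def2-SVP in the gas phase wherever nothing else is named, with each barrier counted from the complex of the two partners. By bond order is meant the Wiberg bond order in the IAO basis.

We keep our eyes on H8 and H4: at 1% of the stretch of the path in which the bonds change the electronic energy at B3LYP-D3(BJ)/def2-SVP in the gas phase is 4.1 kcal/mol above the complex of the two partners, with H8-C5 at 2.06 Å (bond order 0.05), H4-N7 at 1.79 Å (0.11), H8-N8 at 1.06 Å (0.85), N4-H4 at 1.07 Å (0.81).

Where does the transition state lie? The transition state comes at 45% of the stretch of the path in which the bonds change.

And how high is the climb to it? The calculation gives a 13.1 kcal/mol barrier in electronic energy above the complex of the two partners at ωB97M-V/def2-TZVP//B3LYP-D3(BJ)/def2-SVP in the gas phase. Beside it stands a 7.1 kcal/mol barrier in electronic energy above the complex of the two partners at B3LYP-D3(BJ)/def2-SVP in the gas phase. The blind forecast of 20.0 kcal/mol for the barrier in electronic energy above the complex of the two partners at B3LYP-D3(BJ)/def2-SVP in the gas phase came out 12.9 kcal/mol too high.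

How far have the four bonds moved by then? The blind forecast that the transition state would be early holds: the four forming and breaking bonds have made 27% of their change in bond order at the transition state, on average: by that measure (under 40% early, over 60% late) it is early; where it lies on the way, in per cent of the stretch, is another measure.

Do the bonds change together or one after the other? The blind forecast that the path would run in one stage holds: along the path the bonds change in one stage.

On H8, H8-N8 is half changed at 60% of the stretch of the path in which the bonds change, while H8-C5 is half changed at 61% of that stretch. The blind forecast that H8-N8 would change before H8-C5 along the path stays open: the calculation does not settle it.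

Now we look at C5 and N7: at 74% of the stretch of the path in which the bonds change the electronic energy at B3LYP-D3(BJ)/def2-SVP in the gas phase is 26.8 kcal/mol below the complex of the two partners, with H8-C5 at 1.17 Å (bond order 0.76), H4-N7 at 1.02 Å (0.80), H8-N8 at 1.63 Å (0.14), N4-H4 at 1.63 Å (0.11).

The point at 74% of that stretch is not the path's end: its energy stands 29.0 kcal/mol above the minimum at the product end of the path. For the whole step we have a -55.8 kcal/mol reaction energy in electronic energy between the minima at the two ends of the path at B3LYP-D3(BJ)/def2-SVP in the gas phase. For steps of this kind the more reliable ωB97M-V/def2-TZVP puts the reaction energy about 7 kcal/mol lower than B3LYP-D3(BJ)/def2-SVP does, which would make it about -63 kcal/mol for this step.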